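Start with what you can read off the drawing, the reaction with its labelled atoms: `N#CC[C@H:9]1[CH2:2][O:6][C:5]1=O>>N#CC[CH:9]=[CH2:2].O=[C:5]=[O:6]`. As drawn, from left to right, this step is a loss of carbon dioxide from a beta-lactone ([2+2] cycloreversion to an alkene).

What holds the reactant together? Four atoms, C9, C2, O6 and C5, close a four-membered ring. Go round it. C9 is a ring carbon with one hydrogen and a side chain, a methylene carrying the cyano group; it is also the one stereocentre drawn. C2 is a plain methylene, with two hydrogens and no other substituent. O6 is the ring oxygen, joined to C2 on one side and to C5 on the other. C5 is the carbonyl carbon, with its second oxygen outside the ring and no hydrogen. What stands next to the reacting atoms, then? On one side of the ring you have the carbonyl group, on the other the side chain, with one methylene between the cyano group and C9.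

Which bonds change? Two ring bonds break, C9-C5 and C2-O6. They lie opposite each other in the ring, so the four atoms part into two pairs, C9 with C2 and C5 with O6. Within each pair the remaining bond gains order: C9-C2 rises to a double bond, and O6-C5 rises to a double bond. What comes out? You get two molecules. One is `[CH2:2]=[CH:9]CC#N`, whose new double bond joins C9, now bearing one hydrogen and the side chain, to the terminal methylene C2; C9 is no longer a stereocentre. The other is `O=[C:5]=[O:6]`, in which C5 bears two double bonds to oxygen, one of them to O6.

Counted from the reactant at its lowest located minimum: electronic energies, gas phase, geometries from B3LYP-D3(BJ)/def2-SVP throughout. -0.5 kcal/mol: by so much this step's barrier moves from B3LYP/def2-SVP, 40.8 kcal/mol, to B3LYP-D3(BJ)/def2-SVP, 40.3 kcal/mol. In its class, 166 steps computed alike, the same change comes to -0.8 kcal/mol in the median and to between -1.3 kcal/mol and -0.5 kcal/mol in eight of ten: this step lies at the upper edge of that span. In eight of ten or more of these steps the class's median, added to the barrier at B3LYP/def2-SVP, gave the barrier at B3LYP-D3(BJ)/def2-SVP to within 0.5 kcal/mol: on a next step of the class computed alike allow for that much. For this step the sum is 40.0 kcal/mol and the barrier at B3LYP-D3(BJ)/def2-SVP 40.3 kcal/mol: 0.3 kcal/mol apart, within the allowance.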